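The bonds to make stand in the reaction on our board, `O=c1o[cH:2][c:1](Cl)[cH:5][cH:9]1.c1csc([C:8]#[CH:4])c1>>O=C1O[C@H:2]2[C:1](Cl)=[CH:5][C@@H:9]1[CH:4]=[C:8]2c1cccs1`: C9-C4 forms, C2-C8 forms, and nothing has to break. Let us look at the two molecules that carry those atoms. One is the ring `O=c1[cH:9][cH:5][c:1](Cl)[cH:2]o1`, with chlorine on C1, and we leave it untouched throughout. The other is `[CH:4]#[C:8]c1cccs1`, where C8 bears a 2-thienyl group and C4 bears hydrogen. Now we rub that group out and write hydrogen on C8, and this gives `[CH:4]#[CH:8]`; everything else stays as it was. We call the two reactions the 2-thienyl member and the hydrogen member. The one change sits directly on a reacting atom: C8 is an end of the new C2-C8 bond.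

What does a 2-thienyl group on that carbon do to the barrier? Does it reach only the bond at its own carbon, or also C9-C4 at the other end of the triple bond? And does it alter where the step ends?

Before any energy goes on the board, we agree that the level is ωB97M-V/def2-TZVP//B3LYP-D3(BJ)/def2-SVP in the gas phase and the energies are given in electronic energy, unless something else is named; a barrier is counted from the separated molecules. Now the barrier of the pair: the barrier in electronic energy above the separated molecules at ωB97M-V/def2-TZVP//B3LYP-D3(BJ)/def2-SVP in the gas phase of the 2-thienyl member lies 1.1 kcal/mol above that of the hydrogen member.

We turn to the transition state of each member, and for bonds and charges we agree that the bond orders are of Wiberg's kind, in the IAO basis and the charges are IAO charges, at B3LYP-D3(BJ)/def2-SVP. We take C2-C8 next, the bond at the carbon we changed. How far has it come in each member? Here the share of its change in bond order that C2-C8 has made at the transition state of the 2-thienyl member, 29%, is smaller than that at the transition state of the hydrogen member, 36%. Then the other new bond, at the carbon that carries hydrogen in both members. For this one, the share of its change in bond order that C9-C4 has made at the transition state of the hydrogen member, 30%, is smaller than that at the transition state of the 2-thienyl member, 38%.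

What charge sits on the carbon that carries the change? At that atom, the charge on C8 at the transition state of the hydrogen member, -0.19 e, is more negative than that at the transition state of the 2-thienyl member, -0.04 e. On the remaining reacting carbons we find that the two members are about the same in the charge on C9, the charge on C2 and the charge on C4, all at the transition state. Seen along the path, the transition state is early in both members.

And where does the step end? At the products, the reaction energy in electronic energy between the separate, relaxed molecules of the two sides at ωB97M-V/def2-TZVP//B3LYP-D3(BJ)/def2-SVP in the gas phase for the hydrogen member, -42.4 kcal/mol, and that for the 2-thienyl member, -42.5 kcal/mol, are about the same. Back at the barrier, the barrier in electronic energy above the separated molecules at B3LYP-D3(BJ)/def2-SVP in the gas phase for the hydrogen member, 17.5 kcal/mol, and that for the 2-thienyl member, 17.3 kcal/mol, are about the same.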